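`C/[C:6](C1OCCO1)=[S+:3]\[O-:7].C[CH:2]=[CH2:5]>>C[C@:6]1(C2OCCO2)[S:3][O:7][CH2:5][C@H:2]1C`

`C/[C:6](C1OCCO1)=[S+:3]\[O-:7].O=C[CH:2]=[CH2:5]>>C[C@@:6]1(C2OCCO2)[S:3][O:7][CH2:5][C@@H:2]1C=O`

One class holds both reactions shown: taken from left to right as drawn, either one is a 1,3-dipolar cycloaddition of a sulfine (a thiocarbonyl oxide) to an alkene.

One group is exchanged between the two reactions: the methyl member has a methyl group on C2, and the formyl member has a formyl group on that atom. The left-hand side of each reaction holds two molecules. The sulfine `C/[C:6](C1OCCO1)=[S+:3]\[O-:7]` appears in both, with C6 double-bonded to S3, a positive formal charge on S3 and a negative formal charge on O7. The alkene is `C[CH:2]=[CH2:5]` in the methyl member and `O=C[CH:2]=[CH2:5]` in the formyl member, with C2 double-bonded to the methylene carbon C5. The right-hand side holds one molecule, `C[C@:6]1(C2OCCO2)[S:3][O:7][CH2:5][C@H:2]1C` in the methyl member and `C[C@@:6]1(C2OCCO2)[S:3][O:7][CH2:5][C@@H:2]1C=O` in the formyl member, each with a five-membered ring of C6, S3, O7, C5 and C2. In both reactions two bonds form, C6-C2 and O7-C5. C6-S3 drops to a single bond, C2-C5 drops to a single bond, and the formal charges on S3 and O7 are gone. The exchanged group stands directly on an atom whose bonds change. On the left-hand side that atom is the alkene carbon C2; on the right-hand side it is the ring carbon C2, bonded to C6 and C5.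

For both members the reaction energy is taken between the separate, relaxed molecules of the two sides, right-hand side less left-hand side; reaction energies are ranked with their signs, the more negative being the lower, and not ranked at 1.0 kcal/mol or less apart; neither the level nor the medium changes: each number is a reaction energy at B3LYP-D3(BJ)/def2-SVP in the gas phase; the same structures, optimised at B3LYP-D3(BJ)/def2-SVP, are used for both kinds of energy, and the harmonic frequencies come from that level; the zero-point-corrected energy of a molecule is its electronic energy together with what its harmonic vibrations hold at absolute zero.

For the reaction energy in electronic energy the calculation returns -43.3 kcal/mol for the methyl member and -39.6 kcal/mol for the formyl member; the two differ by 3.7 kcal/mol, with the methyl member the lower.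

In the zero-point-corrected energy the methyl member shows a reaction energy of -37.9 kcal/mol, the formyl member one of -34.6 kcal/mol; the methyl member's reaction energy is the lower of the two, by 3.3 kcal/mol.

Run the formyl member's reaction forwards and the methyl member's backwards, on paper: the energy of that exchange is the formyl member's reaction energy less the methyl member's.

As the kind of energy changes, the methyl member's reaction energy shifts by +5.4 kcal/mol, the formyl member's by +5.0 kcal/mol; the difference was +3.7 kcal/mol and becomes +3.3 kcal/mol: a change of 0.4 kcal/mol.

For 480 pairs from 376 reactions of the class, 0.2 kcal/mol is the median size of a difference's change, 4.8 kcal/mol that of a reaction energy's shift; in eight pairs out of ten the change is 0.4 kcal/mol or less; ranking is possible in electronic energy for 374 pairs: in the zero-point-corrected energy the ranking comes out the same in 360, opposite in none, too close to call in 14; this pair was itself counted.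

For a pair of the class that was not counted, the difference in the zero-point-corrected energy can be put equal to the one in electronic energy, a rule that is off by 0.4 kcal/mol or less eight times out of ten; the ranking is kept in 360 of 374 ranked pairs; one reaction energy alone shifts by 4.8 kcal/mol in the median, at least double the 0.2 kcal/mol of a difference; the counts compare one setting with the other and give no verdict on the harmonic treatment.

In this pair the difference changes by 0.4 kcal/mol, within the rule's 0.4 kcal/mol; in electronic energy as in the zero-point-corrected energy, the lower reaction energy belongs to the methyl member.

How often such an estimate holds was counted on some computed cases of the class; for further cases it may hold less often.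

A basis as small as def2-SVP describes oxidised sulfur poorly. With the geometries unchanged, a better level, ωB97M-V/def2-TZVP, gives electronic reaction energies of -35.1 kcal/mol for the methyl member and -31.0 kcal/mol for the formyl member.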